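Student: In this rearrangement the cyano group seems to hop from nitrogen to the neighbouring carbon. How does that hop look along the path?

Let us read the drawn structures to begin with. The reactant is `C/[CH:9]=[N+:7](\[C:8]#N)[CH2-:2]`. Its centre is N7, which carries a formal positive charge and has three neighbours: the methylene carbon C2, drawn with a formal negative charge; the carbon C8 of the cyano group; and C9, which is doubly bonded to N7 and bears a hydrogen and a methyl group. The product is `C/[CH:9]=[N:7]/[CH2:2][C:8]#N`. Here N7 is neutral and has only two neighbours, C9 and C2, while the cyano group now sits on C2, which is neutral too.

Comparing the two drawings tells us which bonds are involved. C2-C8 forms. N7-C8 breaks. C2 and C8 are both attached to N7 in the reactant, so the cyano carbon moves between two atoms that are themselves bonded to each other. The double bond from C9 to N7 is drawn double on both sides, and I leave it aside.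

That leaves several open questions. How high is the barrier? Where do C2 and C8 stand at the start of the stretch in which the bonds change, and what is the energy there? Where on that stretch is the transition state? And do the two bond changes go hand in hand, or one after the other?

Two conventions are needed to follow the numbers. For the energies: energies are given in electronic energy at B3LYP-D3(BJ)/def2-SVP in the gas phase, unless something else is named, and a barrier is counted from the minimum at the reactant end of the path. For the bonding, charges are IAO charges and bond orders are Wiberg bond orders in the IAO basis.

Now walk from the reactant end and look at the triangle of C2, N7 and C8, with an eye on the distance between the two carbons and on the link of the cyano group to nitrogen. In the calculation, 2% into the stretch of the path in which the bonds change, the electronic energy at B3LYP-D3(BJ)/def2-SVP in the gas phase stands at 13.4 kcal/mol above the minimum at the reactant end of the path; C2-C8 is 2.06 Å long (bond order 0.11), N7-C8 is 1.37 Å long (1.05).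

Next comes the top of the path. The computed profile shows a barrier in electronic energy above the minimum at the reactant end of the path at B3LYP-D3(BJ)/def2-SVP in the gas phase that comes to 24.5 kcal/mol. A single-point energy on the same geometries yields a barrier in electronic energy above the minimum at the reactant end of the path at ωB97M-V/def2-TZVP//B3LYP-D3(BJ)/def2-SVP in the gas phase that comes to 24.5 kcal/mol. As for its place, the transition state lies at 33% of the stretch of the path in which the bonds change.

Beyond the top, keep watching the same two bonds, and ask what holds the cyano carbon on each side once the energy has come back toward that of the reactant. On the product side, 73% into the stretch of the path in which the bonds change, the electronic energy at B3LYP-D3(BJ)/def2-SVP in the gas phase stands at 5.8 kcal/mol above the minimum at the reactant end of the path; C2-C8 is 1.52 Å long (bond order 0.94), N7-C8 is 1.66 Å long (0.41).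

Set the lengths and bond orders of the two points next to each other yourself; they are the material for your last question, the one on the sequence of the two bond changes. On that question the calculation has its own statement: along the path N7-C8 lags behind C2-C8.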